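Bonds to make and break, by atom label, come off this drawing: `C[C:1]1=[CH:6][S:7][C@@H:2]1Cc1ccccc1>>C/[C:1]([CH:6]=[S:7])=[CH:2]\Cc1ccccc1`. The step drawn here, read from left to right, is a four-electron ring opening of a 2H-thiete. The reactant is a four-membered ring of C1, C6, S7 and C2, with a double bond between C1 and C6 and single bonds from C6 to S7, from S7 to C2 and from C2 to C1. C1 carries a methyl group, C6 one hydrogen, and S7 nothing beyond its two ring bonds. C2 is the stereocentre: it carries a hydrogen and a benzyl group, a methylene linked to a phenyl ring. S7-C2 breaks, which opens the ring. S7-C6 rises to a double bond, C1-C2 rises to a double bond, and C6-C1 drops to a single bond. The product is an open-chain thioaldehyde: S7 is now a terminal sulfur doubly bonded to C6, which bears its hydrogen, and C2 is an alkene carbon with no stereocentre left, the drawing placing its benzyl group on the same side of the new double bond as the methyl group on C1. On geometries from B3LYP-D3(BJ)/def2-SVP throughout: electronic energies in the gas phase, with barriers from the reactant at its lowest located minimum. +0.3 kcal/mol: by so much this step's barrier moves from B3LYP-D3(BJ)/def2-SVP, 21.5 kcal/mol, to B3LYP-D3(BJ)/def2-TZVP, 21.8 kcal/mol. Of its class 106 steps are computed alike: for them that move has a median of 0.0 kcal/mol, and eight of ten lie between -0.3 kcal/mol and +0.6 kcal/mol: this step lies inside that span. Little comes from the class's median move, 0.0 kcal/mol, so look to the allowance; take the barrier at B3LYP-D3(BJ)/def2-SVP of a next step computed alike and add the median of its class; the barrier at B3LYP-D3(BJ)/def2-TZVP should lie within 0.6 kcal/mol of that: eight of ten or more of the counted steps lay inside. If nothing is added, this step's barrier at B3LYP-D3(BJ)/def2-SVP is 0.3 kcal/mol off the one at B3LYP-D3(BJ)/def2-TZVP; the sum with the median is 21.5 kcal/mol, 0.3 kcal/mol the distance left: within the allowance. The 106 steps counted include this step.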